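`O=[S@@:1]1[CH2:7][CH:9]=[CH:8][CH2:6][O:3]1`

Both reactants are six-membered rings of S1, C7, C9, C8, C6 and O3: `O=[S@@:1]1[CH2:7][CH:9]=[CH:8][CH2:6][O:3]1` in the hydrogen member and `C[Si](C)(C)C[C:9]1=[CH:8][CH2:6][O:3][S@:1](=O)[CH2:7]1` in the (trimethylsilyl)methyl member. S1 also carries a second oxygen, C7 and C6 are methylene carbons, and C9 and C8 share the ring double bond. The one change sits on C9, which bears hydrogen in the first member and a (trimethylsilyl)methyl group in the second. C9 keeps all its neighbours and stands next to C7, the carbon that loses S1. In the step, C7-S1 and C6-O3 break, C7-C9 and C8-C6 rise to double bonds, O3-S1 rises to a double bond and C9-C8 drops to a single bond, giving sulfur dioxide and a diene.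

The forecaster reasoned that a carbon-silicon bond on the carbon next to C9 would act as a good donor. Such a donor should stabilise the partly unsaturated C7-C9-C8 fragment as C7-S1 loosens, and it should lower the saddle. The forecaster argued that the group would also make the product diene more substituted and more stable, and that part of this stabilisation would be felt in the barrier. The silicon should sit remote enough for the effect to be moderate. The forecaster concluded that the (trimethylsilyl)methyl member would have the lower barrier by a moderate gap.

What follows is electronic energy at ωB97M-V/def2-TZVP on geometries from B3LYP-D3(BJ)/def2-SVP in the gas phase wherever nothing else is named, with each barrier counted from the reactant at its lowest located minimum. The members are compared by their exo transition states, and the endo ones are left out. The blind forecast that the (trimethylsilyl)methyl member would have the lower barrier holds: the barrier in electronic energy above the reactant at its lowest located minimum at ωB97M-V/def2-TZVP//B3LYP-D3(BJ)/def2-SVP in the gas phase for the (trimethylsilyl)methyl member, 23.9 kcal/mol, is lower than that for the hydrogen member, 27.0 kcal/mol. On the size of the gap, the blind forecast of 1.5 kcal/mol for the gap by which the (trimethylsilyl)methyl member would lie below the other, both barriers taken in electronic energy above the reactant at its lowest located minimum at ωB97M-V/def2-TZVP//B3LYP-D3(BJ)/def2-SVP in the gas phase, came out 1.6 kcal/mol too small, which counts as a hit. Set side by side, the barrier in electronic energy above the reactant at its lowest located minimum at ωB97M-V/def2-TZVP//B3LYP-D3(BJ)/def2-SVP in the gas phase of the (trimethylsilyl)methyl member lies 3.1 kcal/mol below that of the hydrogen member.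

Turning to the two transition states, bond orders are Wiberg bond orders in the IAO basis and charges are IAO charges, at B3LYP-D3(BJ)/def2-SVP. The group stands on C9, and C7 is bonded to C9. The next bond to ask about is C7-S1. The share of its change in bond order that C7-S1 has made at the transition state of the hydrogen member, 57%, is larger than that at the transition state of the (trimethylsilyl)methyl member, 48%. The other breaking bond is C6-O3, and C6 is joined to C8, the other neighbour of C9. Within the hydrogen member, C6-O3 and C7-S1 are about equally far along at the transition state of the hydrogen member. Across the two members, the two members are about the same in the share of its change in bond order that C6-O3 has made, the charge on C6 and the charge on S1, all at the transition state. O3 leaves C6 and stays on S1. The charge on O3 at the transition state of the (trimethylsilyl)methyl member, -0.70 e, is more negative than that at the transition state of the hydrogen member, -0.66 e. At C7, the atom that parts from S1, the calculation has a charge of -0.35 e on C7 at the transition state of the hydrogen member and a charge of -0.37 e on C7 at the transition state of the (trimethylsilyl)methyl member. Along the path, the transition state is central in both members. For the end of the step, the reaction energy in electronic energy between the separate, relaxed molecules of the two sides at ωB97M-V/def2-TZVP//B3LYP-D3(BJ)/def2-SVP in the gas phase for the hydrogen member, 8.8 kcal/mol, is lower than that for the (trimethylsilyl)methyl member, 11.3 kcal/mol. Finally, the barrier in electronic energy above the reactant at its lowest located minimum at B3LYP-D3(BJ)/def2-SVP in the gas phase for the hydrogen member, 21.2 kcal/mol, is higher than that for the (trimethylsilyl)methyl member, 20.0 kcal/mol.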